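In `C[C:8]([CH3:1])=[C:10](C)[CH-:3][N+:9]#[C:5]c1ccc(C#N)cc1>>C[C:8](=[CH2:1])/[C:10](C)=[CH:3]\[N:9]=[CH:5]\c1ccc(C#N)cc1` one bond has to be made, H1-C5, and one has to be broken, H1-C1. The step drawn here, read from left to right, is a [1,6] shift of hydrogen from a methyl group, cis to the dipole on the far carbon of the vinyl group, to the nitrile carbon of a C-vinyl nitrile ylide, giving a 2-azatriene.

Start on the left. The reactant is an open chain with a benzene ring at one end. C3 is a carbon with one hydrogen and a formal negative charge, and N9 next to it holds the formal positive charge. N9 is drawn with a triple bond to C5. That carbon bears no hydrogen, and its other substituent is the benzene ring, which has a cyano group in the para position. On the far side of C3 stands C10, which carries a methyl group and is double-bonded to C8. C8 carries two methyl groups, and one of these is C1, the carbon that holds H1 beside its two other hydrogens.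

On the right stands a neutral molecule with no formal charges. H1 has passed from C1 to C5. C1 is now a methylene end with two hydrogens, and C1-C8 rises to a double bond. C8-C10 drops to a single bond, and C10-C3 rises to a double bond. C5 now carries one hydrogen beside its ring, and the link between that carbon and the nitrogen is drawn double.

By reaction energy is meant the difference between the reactant and the product, each at its lowest located minimum; the geometries come from B3LYP-D3(BJ)/def2-SVP and stay the same at both levels; all energies are electronic energies in the gas phase. From B3LYP-D3(BJ)/def2-SVP to ωB97M-V/def2-TZVP this step's reaction energy goes from -25.9 kcal/mol to -29.5 kcal/mol; that is a shift of -3.6 kcal/mol. Within the class, over 166 counted steps, the shift has its median at -4.0 kcal/mol; -5.5 kcal/mol to -2.6 kcal/mol holds eight of ten; this step is among those counted and lies inside that span. Given a further step of the class, take 4.0 kcal/mol off its reaction energy at B3LYP-D3(BJ)/def2-SVP to estimate the one at ωB97M-V/def2-TZVP; 1.5 kcal/mol is the margin, as far as that span reaches from the median; that margin is on the change of level alone. This step by the rule: -25.9 kcal/mol less 4.0 kcal/mol comes to -29.9 kcal/mol; the value computed at ωB97M-V/def2-TZVP is -29.5 kcal/mol, 0.4 kcal/mol away, inside the margin; without the median shift the two values lie 3.6 kcal/mol apart.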